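`C[C:9]1=[C:2](c2cccc(F)c2)[CH2:6]S[CH2:5]1`

Let us put the bonds up at once, with their labels H6-C6, C5-H5 and H6-H5, on the 3-fluorophenyl member: `C[C:9]1=[C:2](c2cccc(F)c2)[CH2:6]S[CH2:5]1>>C[c:9]1[c:2](-c2cccc(F)c2)[cH:6]s[cH:5]1.[H][H]`. H6-C6 breaks, C5-H5 breaks, and H6-H5 forms, so the two hydrogens leave as one molecule, `[H][H]`. Now let us walk round the ring. It has five atoms: sulfur, C5, C9, C2 and C6. C5 and C6 are the two carbons bonded to sulfur, and each gives up one hydrogen. C9 bears a methyl group, C2 bears the group that varies, and the drawn double bond of the starting ring joins C2 and C9. On the product side of the drawing, C6-C2 rises to a double bond, C9-C5 rises to a double bond, and C2-C9 drops to a single bond. Sulfur keeps both of its ring bonds.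

All twelve members share this skeleton and these labels. What changes is one group, and it sits on C2, which loses no hydrogen itself. C2 is bonded to C6 and to C9, and C9 is bonded to C5. So the varied group stands right beside one of the carbons that give up a hydrogen, and one atom further from the other.

How do the groups sort themselves as drawn? We can go by the atom bonded to C2. In six members that atom belongs to an unsaturated ring: five phenyl rings with one substituent each, namely 3-fluorophenyl, 2-fluorophenyl, 4-chlorophenyl, 3-cyanophenyl and 4-nitrophenyl, and then the 3-furyl ring of `CC1=C(c2ccoc2)CSC1`. In four members it is a saturated carbon: benzyl in `CC1=C(Cc2ccccc2)CSC1`, isobutyl, cyclobutyl, and tert-butyl in `CC1=C(C(C)(C)C)CSC1`. In the remaining two it is no carbon at all: chlorine in `CC1=C(Cl)CSC1` and oxygen in `CC1=C(O[Si](C)(C)C)CSC1`.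

That gives us our questions. What does the transition state look like, and does it change with the group on C2? How high is the climb? And which other quantity moves from member to member along with it?

Let us take the shape of the transition state, and fix our language for it: by bond order is meant the Wiberg bond order in the IAO basis, at B3LYP-D3(BJ)/def2-SVP. Where on the path does the saddle point lie? The transition state is central in all twelve members. Back to the member we drew, whose optimised structure has H6-H5 at 1.03 Å and H6-C6 at 1.53 Å and C5-H5 at 1.55 Å at the transition state of the 3-fluorophenyl member. Do the two breaking bonds go at once, or does H6-C6 go ahead of C5-H5? C5-H5 and H6-C6 are about equally far along at the transition state of the 3-fluorophenyl member. For the evenness of the whole change we can write down a synchronicity of 0.95 at the transition state of the 3-fluorophenyl member. Averaged over the bonds, the three forming and breaking bonds have made 50% of their change in bond order on average at the transition state of the 3-fluorophenyl member. Now we swap the phenyl ring for a single chlorine atom on C2, and the structure has H6-H5 at 1.03 Å and H6-C6 at 1.54 Å and C5-H5 at 1.55 Å at the transition state of the chloro member. Here too we can write down a synchronicity of 0.95 at the transition state of the chloro member.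

We move to energies, and we need the convention for them at this point: the level is ωB97M-V/def2-TZVP//B3LYP-D3(BJ)/def2-SVP in the gas phase, the energies are given in electronic energy and a barrier is counted from the reactant at its lowest located minimum, unless something else is named. Let us begin with the whole step, from the ring to its product and the hydrogen molecule, and go through the groups one at a time. The member on the board comes with a reaction energy for the 3-fluorophenyl member of 16.6 kcal/mol in electronic energy between the separate, relaxed molecules of the two sides at ωB97M-V/def2-TZVP//B3LYP-D3(BJ)/def2-SVP in the gas phase. The benzyl group puts a methylene between C2 and its phenyl ring, and there we note a reaction energy for the benzyl member of 16.2 kcal/mol in electronic energy between the separate, relaxed molecules of the two sides at ωB97M-V/def2-TZVP//B3LYP-D3(BJ)/def2-SVP in the gas phase. Chlorine bonded directly to C2 brings a reaction energy for the chloro member of 18.2 kcal/mol in electronic energy between the separate, relaxed molecules of the two sides at ωB97M-V/def2-TZVP//B3LYP-D3(BJ)/def2-SVP in the gas phase. Oxygen on C2, carrying its silicon group, brings a reaction energy for the trimethylsiloxy member of 18.0 kcal/mol in electronic energy between the separate, relaxed molecules of the two sides at ωB97M-V/def2-TZVP//B3LYP-D3(BJ)/def2-SVP in the gas phase. Moving the fluorine to the ring position beside the point of attachment takes us to a reaction energy for the 2-fluorophenyl member of 16.6 kcal/mol in electronic energy between the separate, relaxed molecules of the two sides at ωB97M-V/def2-TZVP//B3LYP-D3(BJ)/def2-SVP in the gas phase. The five-membered oxygen ring on C2 comes with a reaction energy for the 3-furyl member of 16.7 kcal/mol in electronic energy between the separate, relaxed molecules of the two sides at ωB97M-V/def2-TZVP//B3LYP-D3(BJ)/def2-SVP in the gas phase. Back on a phenyl ring, a chlorine opposite the point of attachment gives us a reaction energy for the 4-chlorophenyl member of 16.5 kcal/mol in electronic energy between the separate, relaxed molecules of the two sides at ωB97M-V/def2-TZVP//B3LYP-D3(BJ)/def2-SVP in the gas phase. A four-membered carbon ring on C2 has a reaction energy for the cyclobutyl member of 15.7 kcal/mol in electronic energy between the separate, relaxed molecules of the two sides at ωB97M-V/def2-TZVP//B3LYP-D3(BJ)/def2-SVP in the gas phase. The branched chain on C2 has a reaction energy for the isobutyl member of 16.8 kcal/mol in electronic energy between the separate, relaxed molecules of the two sides at ωB97M-V/def2-TZVP//B3LYP-D3(BJ)/def2-SVP in the gas phase. The two phenyl groups that carry nitrogen stand side by side, with a reaction energy for the 3-cyanophenyl member of 16.4 kcal/mol in electronic energy between the separate, relaxed molecules of the two sides at ωB97M-V/def2-TZVP//B3LYP-D3(BJ)/def2-SVP in the gas phase next to a reaction energy for the 4-nitrophenyl member of 16.4 kcal/mol in electronic energy between the separate, relaxed molecules of the two sides at ωB97M-V/def2-TZVP//B3LYP-D3(BJ)/def2-SVP in the gas phase. Then comes the group whose carbon on the ring bears three methyl groups, with a reaction energy for the tert-butyl member of 14.3 kcal/mol in electronic energy between the separate, relaxed molecules of the two sides at ωB97M-V/def2-TZVP//B3LYP-D3(BJ)/def2-SVP in the gas phase.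

All twelve values now stand on the board, and we can set the climb against them. Across the series the barrier in electronic energy above the reactant at its lowest located minimum at ωB97M-V/def2-TZVP//B3LYP-D3(BJ)/def2-SVP in the gas phase goes up as the reaction energy in electronic energy between the separate, relaxed molecules of the two sides at ωB97M-V/def2-TZVP//B3LYP-D3(BJ)/def2-SVP in the gas phase goes up. As for the line itself, a line through the 12 members gives the barrier in electronic energy above the reactant at its lowest located minimum at ωB97M-V/def2-TZVP//B3LYP-D3(BJ)/def2-SVP in the gas phase a slope of 0.9 kcal/mol per kcal/mol against the reaction energy in electronic energy between the separate, relaxed molecules of the two sides at ωB97M-V/def2-TZVP//B3LYP-D3(BJ)/def2-SVP in the gas phase, with r squared 0.81 and a scatter of 0.4 kcal/mol. Let us put that line to a test with one member. A line against the reaction energy in electronic energy between the separate, relaxed molecules of the two sides at ωB97M-V/def2-TZVP//B3LYP-D3(BJ)/def2-SVP in the gas phase that was fitted without the tert-butyl member puts the barrier in electronic energy above the reactant at its lowest located minimum at ωB97M-V/def2-TZVP//B3LYP-D3(BJ)/def2-SVP in the gas phase of that member at 61.1 kcal/mol, which came out 0.3 kcal/mol too low.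

How high is the climb for each group, then? The lowest barrier in electronic energy above the reactant at its lowest located minimum at ωB97M-V/def2-TZVP//B3LYP-D3(BJ)/def2-SVP in the gas phase in the series is 61.4 kcal/mol, for the tert-butyl member. The highest barriers in electronic energy above the reactant at its lowest located minimum at ωB97M-V/def2-TZVP//B3LYP-D3(BJ)/def2-SVP in the gas phase in the series are about the same: 65.3 kcal/mol for the chloro member and 64.9 kcal/mol for the trimethylsiloxy member. The series spans a range of 3.9 kcal/mol between the lowest and the highest value of the barrier in electronic energy above the reactant at its lowest located minimum at ωB97M-V/def2-TZVP//B3LYP-D3(BJ)/def2-SVP in the gas phase in the series. Let us fill in the space between with pairs of neighbours. The barrier in electronic energy above the reactant at its lowest located minimum at ωB97M-V/def2-TZVP//B3LYP-D3(BJ)/def2-SVP in the gas phase for the 3-fluorophenyl member, 62.8 kcal/mol, and that for the benzyl member, 63.5 kcal/mol, are about the same. Among the phenyl groups that carry nitrogen, the barrier in electronic energy above the reactant at its lowest located minimum at ωB97M-V/def2-TZVP//B3LYP-D3(BJ)/def2-SVP in the gas phase for the 3-cyanophenyl member, 62.8 kcal/mol, and that for the 4-nitrophenyl member, 62.6 kcal/mol, are about the same. The oxygen ring and the chlorinated phenyl ring make another pair: the barrier in electronic energy above the reactant at its lowest located minimum at ωB97M-V/def2-TZVP//B3LYP-D3(BJ)/def2-SVP in the gas phase for the 3-furyl member, 63.3 kcal/mol, and that for the 4-chlorophenyl member, 62.8 kcal/mol, are about the same. For two of the saturated groups on C2, the barrier in electronic energy above the reactant at its lowest located minimum at ωB97M-V/def2-TZVP//B3LYP-D3(BJ)/def2-SVP in the gas phase for the cyclobutyl member, 63.4 kcal/mol, and that for the isobutyl member, 63.7 kcal/mol, are about the same. That leaves the fluorine beside the point of attachment, with a 63.5 kcal/mol barrier in electronic energy above the reactant at its lowest located minimum at ωB97M-V/def2-TZVP//B3LYP-D3(BJ)/def2-SVP in the gas phase for the 2-fluorophenyl member.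

Does the reaction energy go along with the barrier here?

Among the twelve members, in every pair that differs in both, the lower barrier in electronic energy above the reactant at its lowest located minimum at ωB97M-V/def2-TZVP//B3LYP-D3(BJ)/def2-SVP in the gas phase goes with the lower reaction energy between the separate, relaxed molecules of the two sides; in one further pair the barrier differs though the reaction energy does not.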